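Read as drawn, the left-hand molecule of `C[C:3](=O)[N:6](C)/[CH:8]=[N:2]/Cc1ccccc1>>C[C:3](=O)[N:2](Cc1ccccc1)/[CH:8]=[N:6]/C` carries an acetyl group and a methyl group on N6, a benzyl group on N2, and a carbon bearing one hydrogen, C8, between the two nitrogens.

As drawn, from left to right, this step is a 1,3-shift of an acyl group between the two nitrogens of an amidine.

How is each reacting atom bonded in the reactant? N6 has three single bonds: to the methyl carbon, to C3 and to C8. N2 has two neighbours, C8 through a double bond and the methylene carbon of the benzyl group. C3 is the carbonyl carbon of the acetyl group. It bears that group's methyl and oxygen, and its third neighbour is N6.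

Which bonds change? Four bonds between the labelled atoms are involved. C3-N2 forms. C3-N6 breaks. N6-C8 rises to a double bond. C8-N2 drops to a single bond.

Which groups stay where they are? The methyl group stays on N6 and the benzyl group on N2. C8 keeps its hydrogen, and C3 keeps its oxygen and its methyl group.

What is new in the product? N2 now bears the acetyl group through C3, beside the benzyl group and C8, with three single bonds in all. N6 now bears the methyl group and a double bond to C8. One nitrogen carries a methyl group and the other a benzyl group, so the product is an isomer of the reactant and a different molecule from it.

Counted from the reactant at its lowest located minimum: electronic energies, gas phase, geometries from B3LYP-D3(BJ)/def2-SVP throughout.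

-2.2 kcal/mol: by so much this step's barrier moves from M06-2X/def2-TZVP, 43.1 kcal/mol, to ωB97M-V/def2-TZVP, 40.9 kcal/mol.

The 49 steps of its class computed alike show -1.7 kcal/mol in the median for that change, eight of ten between -2.0 kcal/mol and -1.3 kcal/mol: this step lies under the lower end of that span.

What to allow for on a next step of this class computed alike: 0.4 kcal/mol around the barrier at M06-2X/def2-TZVP with the class's median added, as in eight of ten or more of these steps.

On this step itself 43.1 kcal/mol with the median added gives 41.4 kcal/mol, 0.5 kcal/mol from the 40.9 kcal/mol at ωB97M-V/def2-TZVP: outside that allowance; with nothing added the two barriers lie 2.2 kcal/mol apart; this step is one of the 49 steps counted.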